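What can the forecaster see? The structures, the bonds that change, the level, the medium, the question. What can it not see? Any number from the calculation. I start from the same place. The step as drawn: `CC[C@@]1(C(=O)OC)C[C@@:9]2(C)[N:3]=[N:1][C@@H:2]1[N:5]=[N:8]2>>CC[C@@]1(C(=O)OC)C[C:9](C)=[N:3][N:1]=[CH:2]1.[N:5]#[N:8]`. The step drawn here, read from left to right, is a retro-Diels-Alder loss of dinitrogen from the bicyclic adduct of an azine and an alkene.

I read the reactant. C9 carries a methyl group, the ring methylene, N3 and N8. C2 carries a hydrogen, N1 and N5, and it is joined to the quaternary carbon with the ethyl and ester groups. N5 and N8 are doubly bonded and bridge C2 and C9. N1 and N3 are doubly bonded too. Two bonds break: C9-N8 and N5-C2. N5 and N8 leave as dinitrogen. In the remaining ring, C9-N3 rises to a double bond, C2-N1 rises to a double bond, and N1-N3 drops to a single bond.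

Now the forecaster's reasoning. The forecaster reasoned that the new nitrogen triple bond and the conjugated azine would push the step strongly downhill. The forecaster concluded that the transition state should come early. The forecaster pictured the two bonds stretched noticeably and the departing fragment still clearly attached. The two bonds should loosen in concert, though unevenly. The forecaster argued that the fully substituted C9 would tolerate positive or radical character better than C2. The forecaster thought the neighbouring ester group should slightly disfavour charge near C2. The forecaster expected C9-N8 to be the longer of the two at the transition state. For the climb, the forecaster reasoned that losing dinitrogen here would cost more than a simple fragmentation. The forecaster judged that the forming conjugation should keep the cost under that of a saturated azo case.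

Now the calculation. I start with the bond to the carbon bearing the methyl group. The computed structures open with C9-N8 at 1.48 Å at the reactant end of the path. The optimised saddle point has C9-N8 at 1.83 Å at the transition state. The forecast of 2.25 Å for C9-N8 came out 0.42 Å too long.

I turn to the bond to the carbon bearing the hydrogen. Here I read N5-C2 at 1.47 Å at the reactant end of the path. Then comes N5-C2 at 1.80 Å at the transition state. The forecast of 2.02 Å for N5-C2 came out 0.22 Å too long.

One convention comes next: by bond order is meant the Wiberg bond order in the IAO basis, by charge the IAO charge, at B3LYP-D3(BJ)/def2-SVP. How far have the bonds come? The computed saddle point shows C9-N8 with a bond order of 0.54 at the transition state and N5-C2 with a bond order of 0.58. The ring bonds show C9-N3 with a bond order of 1.26, C2-N1 with a bond order of 1.28 and N1-N3 with a bond order of 1.54. The bridge has N8-N5 with a bond order of 2.34. C9-N8 has made 43% of its change in bond order, and N5-C2 has made 41% of its change in bond order. The optimised structure carries a synchronicity of 0.97 at the transition state. The two breaking bonds have made 42% of their change in bond order on average at the transition state. The blind forecast that the transition state would be early does not hold: the transition state is central. The path has a single stage.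

Energies remain. Barriers are counted from the reactant at its lowest located minimum; unless something else is named they are given in enthalpy, in the gas phase, at ωB97M-V/def2-TZVP//B3LYP-D3(BJ)/def2-SVP. The step as a whole carries a -38.6 kcal/mol reaction energy in enthalpy between the separate, relaxed molecules of the two sides at ωB97M-V/def2-TZVP//B3LYP-D3(BJ)/def2-SVP in the gas phase. Does the medium move the climb? Going from the gas phase to the SMD (solvation model based on density) continuum model of acetonitrile at B3LYP-D3(BJ)/def2-SVP, in electronic energy, moves the barrier, counted from the reactant at its lowest located minimum, by 0.2 kcal/mol, which counts as about the same. Going from the gas phase to the SMD (solvation model based on density) continuum model of toluene at B3LYP-D3(BJ)/def2-SVP, in electronic energy, moves the barrier, counted from the reactant at its lowest located minimum, by 0.1 kcal/mol, which counts as about the same.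

How high is the climb? Keeping the structures of the saddle point and of the minima on both sides as B3LYP-D3(BJ)/def2-SVP gave them, the barrier in enthalpy above the reactant at its lowest located minimum in the gas phase is 7.8 kcal/mol at B3LYP-D3(BJ)/def2-SVP, 7.4 kcal/mol at B3LYP/6-31G(d), 6.4 kcal/mol at B3LYP-D3(BJ)/def2-TZVP, 11.2 kcal/mol at PBE0-D3(BJ)/def2-SVP and 10.6 kcal/mol at ωB97M-V/def2-TZVP. The blind forecast of 29.0 kcal/mol for the barrier in enthalpy above the reactant at its lowest located minimum at ωB97M-V/def2-TZVP//B3LYP-D3(BJ)/def2-SVP in the gas phase came out 18.4 kcal/mol too high.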